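`CC(C)[N:6]=[N+:9]=[N-:8].C[C:3](C1CC1)=[CH2:1]`

C3 carries a methyl group and a cyclopropyl group, while C1 is the bare methylene end of the double bond. N6 carries the isopropyl group, and N8 is the terminal nitrogen with nothing on it. The step as drawn: `CC(C)[N:6]=[N+:9]=[N-:8].C[C:3](C1CC1)=[CH2:1]>>CC(C)[N:6]1[N:9]=[N:8][CH2:1][C@@:3]1(C)C1CC1`. The step drawn here, read from left to right, is a 1,3-dipolar cycloaddition of an azide to an alkene. Two bonds form, N6-C3 and N8-C1. C3-C1 drops to a single bond, and N6-N9 drops to a single bond as well. The drawn product has a five-membered ring holding N6, N9, N8, C1 and C3, and C3 ends up quaternary.

Before any numbers, here is what a blind forecast made of these structures. The forecaster reasoned that the azide would have to bend and that this distortion cost would set the barrier. It thought that the methyl and cyclopropyl groups would make C3 electron-rich (probably a mistake, as such groups enrich the far carbon, C1) and give a mild acceleration. The forecaster judged that the isopropyl group beside the new quaternary carbon would cancel that gain. It concluded that the barrier should lie above that of the unsubstituted parent reaction. The forecaster argued that two pi bonds would be exchanged for two sigma bonds, so the step should be clearly downhill. It also reasoned that building the quaternary carbon and losing the alkene's conjugation with cyclopropyl would trim the energy released.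

Now the height of the climb. What follows is electronic energy at ωB97M-V/def2-TZVP on geometries from B3LYP-D3(BJ)/def2-SVP in the gas phase, with each barrier counted from the separated molecules, wherever nothing else is named. The calculation gives a barrier of 20.1 kcal/mol in electronic energy above the separated molecules at ωB97M-V/def2-TZVP//B3LYP-D3(BJ)/def2-SVP in the gas phase. The blind forecast of 24.0 kcal/mol for the barrier in electronic energy above the separated molecules at ωB97M-V/def2-TZVP//B3LYP-D3(BJ)/def2-SVP in the gas phase turned out 3.9 kcal/mol too high.

Next, the starting point of the count. The same saddle point, taken from the partners already sitting together, shows a barrier of 24.8 kcal/mol in electronic energy above the complex of the two partners at ωB97M-V/def2-TZVP//B3LYP-D3(BJ)/def2-SVP in the gas phase. The gap between the two zeros is worth noting separately, on the level that produced the geometries. Counted from the complex of the two partners the barrier in electronic energy at B3LYP-D3(BJ)/def2-SVP in the gas phase is 6.0 kcal/mol higher than counted from the separated molecules. The depth of the complex is no sharp number here: in a double-zeta basis close partners borrow each other's basis functions, and that lowers both the complex and the transition state by a few kcal/mol against the separated molecules.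

Now hold the geometries still and change only the method. On the geometries optimised at B3LYP-D3(BJ)/def2-SVP, the saddle point's and those of the minima on both sides, the barrier in electronic energy above the separated molecules in the gas phase comes to 13.4 kcal/mol at B3LYP-D3(BJ)/def2-SVP, 18.1 kcal/mol at B3LYP-D3(BJ)/def2-TZVP, 22.9 kcal/mol at M06-2X/def2-TZVP, 21.8 kcal/mol at ωB97X-D/def2-TZVP and 20.1 kcal/mol at ωB97M-V/def2-TZVP. Read as shifts, in electronic energy in the gas phase, the change from B3LYP-D3(BJ)/def2-SVP to B3LYP-D3(BJ)/def2-TZVP//B3LYP-D3(BJ)/def2-SVP raises the barrier, counted from the separated molecules, by 4.7 kcal/mol. Next in the row, in electronic energy in the gas phase, the change from B3LYP-D3(BJ)/def2-SVP to M06-2X/def2-TZVP//B3LYP-D3(BJ)/def2-SVP raises the barrier, counted from the separated molecules, by 9.5 kcal/mol. Last of the three, in electronic energy in the gas phase, the change from B3LYP-D3(BJ)/def2-SVP to ωB97X-D/def2-TZVP//B3LYP-D3(BJ)/def2-SVP raises the barrier, counted from the separated molecules, by 8.4 kcal/mol.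

Continuum solvent comes at the end of the list, four models in all. First, the barrier, counted from the separated molecules, moves by 1.0 kcal/mol on the way from the gas phase into a conductor-like polarizable continuum model of acetonitrile, at B3LYP-D3(BJ)/def2-SVP, in electronic energy: the two values count as about the same. Second, the barrier, counted from the separated molecules, moves by 0.0 kcal/mol on the way from the gas phase into the SMD (solvation model based on density) continuum model of acetonitrile, at B3LYP-D3(BJ)/def2-SVP, in electronic energy: the two values count as about the same. Third, the barrier, counted from the separated molecules, moves by 0.6 kcal/mol on the way from the gas phase into a conductor-like polarizable continuum model of toluene, at B3LYP-D3(BJ)/def2-SVP, in electronic energy: the two values count as about the same. Fourth, the barrier, counted from the separated molecules, moves by 0.2 kcal/mol on the way from the gas phase into the SMD (solvation model based on density) continuum model of toluene, at B3LYP-D3(BJ)/def2-SVP, in electronic energy: the two values count as about the same.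

That leaves where the step leads. The step has a -24.7 kcal/mol reaction energy in electronic energy between the minima at the two ends of the path at ωB97M-V/def2-TZVP//B3LYP-D3(BJ)/def2-SVP in the gas phase. Its geometries carry a -20.6 kcal/mol reaction energy in electronic energy between the minima at the two ends of the path at B3LYP-D3(BJ)/def2-SVP in the gas phase. The two sides show a -29.4 kcal/mol reaction energy in electronic energy between the separate, relaxed molecules of the two sides at ωB97M-V/def2-TZVP//B3LYP-D3(BJ)/def2-SVP in the gas phase. The blind forecast of -27.0 kcal/mol for the reaction energy in electronic energy between the separate, relaxed molecules of the two sides at ωB97M-V/def2-TZVP//B3LYP-D3(BJ)/def2-SVP in the gas phase turned out 2.4 kcal/mol too high.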